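The question is how the two orientations of this cycloaddition compare in barrier and in transition state.

In `C[Si](C)(C)[C:3]#[N+:1][O-:7]` the trimethylsilyl group sits on C3, the carbon end of the dipole, while O7 at the other end bears no substituent. N1 lies between them with a formal positive charge, and O7 carries the formal negative charge. In `Cl[CH:4]=[CH2:6]` the chlorine sits on C4, and C6 is a methylene end with two hydrogens.

The dipole can meet this alkene in two ways, and each way closes a ring of five atoms. On the substituted carbon at carbon path, `C[Si](C)(C)[C:3]#[N+:1][O-:7].Cl[CH:4]=[CH2:6]>>C[Si](C)(C)[C:3]1=[N:1][O:7][CH2:6][C@@H:4]1Cl`, C3-C4 forms and O7-C6 forms. On the substituted carbon at oxygen path, `C[Si](C)(C)[C:3]#[N+:1][O-:7].Cl[CH:4]=[CH2:6]>>C[Si](C)(C)[C:3]1=[N:1][O:7][C@@H:4](Cl)[CH2:6]1`, C3-C6 forms and O7-C4 forms. On both paths C4-C6 drops to a single bond and N1-C3 drops from a triple to a double bond. The chlorine ends up beside C3 in `C[Si](C)(C)[C:3]1=[N:1][O:7][CH2:6][C@@H:4]1Cl` and beside O7 in `C[Si](C)(C)[C:3]1=[N:1][O:7][C@@H:4](Cl)[CH2:6]1`.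

The forecaster reasoned that the large trimethylsilyl group would be better placed on a bond to the unsubstituted C6. It expected that the smaller O7 would then take C4. The forecaster expected that the chlorine and the trimethylsilyl group would press on each other if C3 bonded to C4. The forecaster argued that the terminal methylene should have the larger coefficient for bonding to C3. It reasoned that the chlorine on C4 should reinforce this. The forecaster expected that the substituted carbon at oxygen path would have the lower barrier.

The level is ωB97M-V/def2-TZVP//B3LYP-D3(BJ)/def2-SVP in the gas phase, the energies are given in electronic energy and a barrier is counted from the separated molecules, unless something else is named. The blind forecast that the substituted carbon at oxygen path would have the lower barrier does not hold: the barrier in electronic energy above the separated molecules at ωB97M-V/def2-TZVP//B3LYP-D3(BJ)/def2-SVP in the gas phase on the substituted carbon at oxygen path, 19.9 kcal/mol, and that on the substituted carbon at carbon path, 20.0 kcal/mol, are about the same. Placed side by side, the barrier in electronic energy above the separated molecules at ωB97M-V/def2-TZVP//B3LYP-D3(BJ)/def2-SVP in the gas phase of the substituted carbon at carbon path and that of the substituted carbon at oxygen path lie 0.1 kcal/mol apart, which counts as about the same. The substituted carbon at oxygen path and the substituted carbon at carbon path lie too close to name a winner.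

Next come the transition states themselves. At each one the reacting atoms form a ring of five atoms. The charges are IAO charges and the bond orders are of Wiberg's kind, in the IAO basis, at B3LYP-D3(BJ)/def2-SVP. The transition state is early in both paths. The new bonds can be followed one orientation at a time. Where C3 meets C4, C3-C4 has made 38% of its change in bond order at the transition state of the substituted carbon at carbon path, and O7-C6 has made 32% of its change in bond order. Where C3 meets C6, C3-C6 has made 39% of its change in bond order at the transition state of the substituted carbon at oxygen path, and O7-C4 has made 24% of its change in bond order.

The charges at the ends of the dipole are the next thing to look at. The two paths are about the same in the charge on C3 and the charge on O7, all at the transition state. The carbons of the alkene come next. With C3 at C4, the charges there are -0.16 e on C4 at the transition state of the substituted carbon at carbon path and -0.24 e on C6. With C3 at C6, the charges are -0.12 e on C4 at the transition state of the substituted carbon at oxygen path and -0.31 e on C6.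

Now the products. The reaction energy in electronic energy between the separate, relaxed molecules of the two sides at ωB97M-V/def2-TZVP//B3LYP-D3(BJ)/def2-SVP in the gas phase on the substituted carbon at oxygen path, -37.8 kcal/mol, is lower than that on the substituted carbon at carbon path, -33.8 kcal/mol. Finally, the barrier in electronic energy above the separated molecules at B3LYP-D3(BJ)/def2-SVP in the gas phase on the substituted carbon at oxygen path, 15.2 kcal/mol, and that on the substituted carbon at carbon path, 14.5 kcal/mol, are about the same.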